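`CC(C)[C+]([CH:1]=[CH2:4])[CH:3]=[CH2:2]`

One new bond has to be made, C4-C2, between the two methylene ends of `CC(C)[C+]([CH:1]=[CH2:4])[CH:3]=[CH2:2]`. C4-C1 drops to a single bond, and C3-C2 drops to a single bond. Nothing has to break outright. The whole change is drawn as `CC(C)[C+]([CH:1]=[CH2:4])[CH:3]=[CH2:2]>>CC(C)C1=[CH:3][CH2:2][CH2:4][CH+:1]1`. The drawn product has a five-membered ring. Its formal positive charge sits on C1, and a double bond joins C3 to the carbon that carries the group.

The second cation, `[CH2:4]=[CH:1][C+]([CH:3]=[CH2:2])c1ccoc1`, is the same skeleton with one thing swapped: a 3-furyl ring in place of the isopropyl group. That group stands on the central carbon, the one bonded to both C1 and C3, which carries the formal positive charge in the open cation. The group is on neither end of the new bond. It stands next to C1 and C3, and two bonds from C4 and from C2.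

Anyone holding these two cations side by side has a few plain things to ask. How high is the barrier to ring closure in each? How long is C4-C2 at the saddle point? What charge sits on the two methylene carbons there? Where does each step end?

Energies come first. What follows is electronic energy at ωB97M-V/def2-TZVP on geometries from B3LYP-D3(BJ)/def2-SVP in the gas phase wherever nothing else is named, with each barrier counted from the reactant at its lowest located minimum. For the swap of the group, going from the 3-furyl member to the isopropyl member lowers the barrier in electronic energy above the reactant at its lowest located minimum at ωB97M-V/def2-TZVP//B3LYP-D3(BJ)/def2-SVP in the gas phase by 7.7 kcal/mol, from 14.3 kcal/mol to 6.6 kcal/mol. A second reading of the same pair of barriers comes from the method that supplied the geometries. The barrier in electronic energy above the reactant at its lowest located minimum at B3LYP-D3(BJ)/def2-SVP in the gas phase for the isopropyl member, 9.0 kcal/mol, is lower than that for the 3-furyl member, 16.1 kcal/mol.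

Now for the two saddle points, one member set against the other. By bond order is meant the Wiberg bond order in the IAO basis, by charge the IAO charge, at B3LYP-D3(BJ)/def2-SVP. The bond to ask about is the new one. At that bond, C4-C2 at the transition state of the 3-furyl member, 2.11 Å, is shorter than that bond at the transition state of the isopropyl member, 2.21 Å. Placed along the path, the transition state of the 3-furyl member is central, and the transition state of the isopropyl member is early.

Next, the two carbons that are joining. On C2, the charge on C2 at the transition state of the 3-furyl member, -0.18 e, and that at the transition state of the isopropyl member, -0.17 e, are about the same. On C4, the 3-furyl member shows a charge of -0.18 e on C4 at the transition state of the 3-furyl member, and the isopropyl member shows a charge of -0.16 e on C4 at the transition state of the isopropyl member.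

Then the end of the step, the closed five-membered ring set against the open cation. The reaction energy in electronic energy between the separate, relaxed molecules of the two sides at ωB97M-V/def2-TZVP//B3LYP-D3(BJ)/def2-SVP in the gas phase for the 3-furyl member, -10.6 kcal/mol, is higher than that for the isopropyl member, -22.2 kcal/mol.

Does the C4-C2 distance at the transition state go along with the barrier here?

In this pair the lower barrier in electronic energy above the reactant at its lowest located minimum at ωB97M-V/def2-TZVP//B3LYP-D3(BJ)/def2-SVP in the gas phase goes with the longer C4-C2 distance at the transition state.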